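`CCCC[S:6]C.C[CH:9](C)[Cl:3]`

On the left, S6 carries a butyl group and a methyl group, and C9 carries two methyl groups, a hydrogen and Cl3. Neither partner holds a ring. The reaction as drawn is `CCCC[S:6]C.C[CH:9](C)[Cl:3]>>CCCC[S@+:6](C)[CH:9](C)C.[Cl-:3]`.

As drawn, from left to right, this step is a bimolecular alkylation of a sulfide by an alkyl halide to a sulfonium salt.

Two bonds change: S6-C9 forms and C9-Cl3 breaks. Both partners are neutral as drawn, while the right side shows a cation with a positive charge on S6 and a chloride anion, so charge appears across the step.

From these structures the forecaster expected S6 to attack C9 from the side opposite Cl3. The forecaster reasoned that bond making and bond breaking would be coupled through one transition state, with no intermediate and a path of a single stage. The forecaster argued that the chloride would have to carry a full negative charge away from a neutral nucleophile, so it expected C9-Cl3 to stretch before S6-C9 gained much covalent character. The forecaster judged the step to be uphill from the neutral complex, so it expected the transition state to lie late. The forecaster reasoned that the two methyl groups at C9 would raise the barrier for a neutral sulfur.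

The path itself comes next. What follows is electronic energy at B3LYP-D3(BJ)/ma-def2-SVP (with p functions on hydrogen) in a conductor-like polarizable continuum model of acetonitrile wherever nothing else is named, with each barrier counted from the complex of the two partners; the geometries were optimised in that medium too. The bond orders are of Wiberg's kind, in the IAO basis and the charges are IAO charges.

How many stages does the path pass through? The blind forecast that the path would run in one stage holds: the path has a single stage.

Where along the stretch of bond change does the transition state stand? In the calculation, the transition state comes at 45% of the stretch of the path in which the bonds change. The blind forecast that the transition state would be late does not hold: judged by how far the bond changes have come at the transition state, 47% on average (under 40% early, over 60% late), the transition state is central; the per cent of the stretch says where it lies on the way, which is another measure.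

Which of the two bonds moves ahead of the other? The blind forecast that C9-Cl3 would change before S6-C9 along the path holds: along the path C9-Cl3 changes before S6-C9. C9-Cl3 reaches half of its change at 36% of the stretch of the path in which the bonds change, and S6-C9 reaches half of its change at 60% of that stretch. At the saddle point itself, C9-Cl3 is further along than S6-C9 at the transition state.

How high is that saddle point? The calculation arrives at a barrier of 25.6 kcal/mol in electronic energy above the complex of the two partners at ωB97M-V/def2-TZVP//B3LYP-D3(BJ)/ma-def2-SVP (with p functions on hydrogen) in a conductor-like polarizable continuum model of acetonitrile. Beside it stands a barrier of 17.0 kcal/mol in electronic energy above the complex of the two partners at B3LYP-D3(BJ)/ma-def2-SVP (with p functions on hydrogen) in a conductor-like polarizable continuum model of acetonitrile. The blind forecast of 28.0 kcal/mol for the barrier in electronic energy above the complex of the two partners at B3LYP-D3(BJ)/ma-def2-SVP (with p functions on hydrogen) in a conductor-like polarizable continuum model of acetonitrile was 11.0 kcal/mol too high.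

What do the two bonds at C9 look like along the descent? Attention turns to S6-C9 and C9-Cl3: at 51% of the stretch of the path in which the bonds change the electronic energy at B3LYP-D3(BJ)/ma-def2-SVP (with p functions on hydrogen) in a conductor-like polarizable continuum model of acetonitrile is 16.8 kcal/mol above the complex of the two partners, with S6-C9 at 2.61 Å (bond order 0.35), C9-Cl3 at 2.60 Å (0.28). Then, for the same pair, at 99% of that stretch the energy is 1.2 kcal/mol, with S6-C9 at 2.05 Å (bond order 0.83), C9-Cl3 at 3.10 Å (0.03).

At 99% of that stretch the path is not yet at its end: the energy there lies 9.8 kcal/mol above the minimum at the product end of the path. The calculation gives a reaction energy in electronic energy between the minima at the two ends of the path at B3LYP-D3(BJ)/ma-def2-SVP (with p functions on hydrogen) in a conductor-like polarizable continuum model of acetonitrile that comes to -8.6 kcal/mol. The blind forecast that the step would be uphill from the neutral complex does not hold at this level.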